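`CO[C:6]1=[C:9](OC(C)C)[CH2:3][S:1](=O)(=O)[CH2:4]1>>CO[C:6]([C:9](OC(C)C)=[CH2:3])=[CH2:4].O=[S:1]=O`

`CO[C:6]1=[C:9](C=O)[CH2:3][S:1](=O)(=O)[CH2:4]1>>CO[C:6]([C:9](C=O)=[CH2:3])=[CH2:4].O=[S:1]=O`

Taken from left to right as drawn, the one reaction is a cheletropic loss of sulfur dioxide from a 3-sulfolene to a diene and so is the other.

The two reactions differ in one group, the group on C9: the isopropoxy member carries an isopropoxy group there, the formyl member a formyl group. The left-hand side of each reaction is one molecule, a five-membered ring of four carbon atoms and one sulfur atom, with two oxygen atoms on the sulfur and a double bond between the two ring carbons that are not attached to sulfur. The right-hand side is two molecules, an open-chain diene and sulfur dioxide. In both members, C3-S1 and C4-S1 break, and the ring is gone. C3-C9 rises to a double bond, and C6-C4 rises to a double bond. C9-C6 drops to a single bond. On the left-hand side, the changed group stands directly on C9, an atom whose bonds change, and C9 is next to C3, which holds one of the two bonds to sulfur. On the right-hand side, the group stands on the same atom, now an inner carbon of the diene, with the methylene end C3 on one side and C6 on the other.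

The four reaction energies are electronic energies, computed at B3LYP-D3(BJ)/def2-SVP; both reaction energies are defined alike: the difference between the separate, relaxed molecules of the two sides, with the left-hand side subtracted; reaction energies are ranked with their signs, the more negative being the lower, and not ranked at 1.0 kcal/mol or less apart; the four numbers rest on the structures optimised in the gas phase.

The isopropoxy member has a reaction energy of 2.4 kcal/mol in the gas phase, the formyl member one of 7.1 kcal/mol; the two differ by 4.7 kcal/mol, with the isopropoxy member the lower.

In a conductor-like polarizable continuum model of acetonitrile the reaction energy of the isopropoxy member is 4.8 kcal/mol and that of the formyl member 12.7 kcal/mol; the difference comes to 7.9 kcal/mol, and the lower value belongs to the isopropoxy member.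

The formyl member's reaction energy less the isopropoxy member's equals the energy of an exchange on paper, in which the formyl member's reaction runs forwards and the isopropoxy member's backwards.

As the medium changes, the isopropoxy member's reaction energy shifts by +2.4 kcal/mol, the formyl member's by +5.6 kcal/mol; the difference reads +4.7 kcal/mol in the gas phase and +7.9 kcal/mol in the conductor-like model of acetonitrile and so changes by 3.2 kcal/mol.

From 285 reactions of this class 365 pairs were formed and counted: the median shift of a reaction energy is 3.2 kcal/mol in size, the median change of a difference 0.5 kcal/mol; eight in ten differences change by 0.9 kcal/mol or less; 269 pairs can be ranked in the gas phase, and in the conductor-like model of acetonitrile the ranking is unchanged in 258, reversed in none and lost, as too close, in 11; this pair was itself counted.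

If the pair is a new one of this class, no correction is applied: the difference in the gas phase is taken over in the conductor-like model of acetonitrile, and eight times out of ten that misses by 0.9 kcal/mol or less; of the 269 ranked pairs the ranking survives in 258; one reaction energy alone shifts by 3.2 kcal/mol in the median, at least double the 0.5 kcal/mol of a difference; what is measured is the change of medium, not the error of the continuum model.

For this pair the rule is off by 3.2 kcal/mol, a miss outside the 0.9 kcal/mol that covers eight pairs in ten; the ranking is the same both times: the isopropoxy member lies lower in the gas phase and in the conductor-like model of acetonitrile.

How often such an estimate holds was counted on some computed cases of the class; for further cases it may hold less often.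

The gas-phase reaction energies are better taken from ωB97M-V/def2-TZVP, which on the same geometries gives +11.2 kcal/mol for the isopropoxy member and +16.5 kcal/mol for the formyl member.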